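`CC(C)Cc1ccc[c:5]([N:9]=[N+:3]=[N-:2])[n:8]1`

Start with what the drawing alone can vouch for. The ring nitrogen N8 has two neighbours in the six-membered ring: C5, which carries the azide chain, and a ring carbon that carries an isobutyl group. The chain runs from C5 through N9 and N3 to N2, its terminal atom, and the drawing puts a formal plus charge on N3 and a formal minus charge on N2. The whole step reads `CC(C)Cc1ccc[c:5]([N:9]=[N+:3]=[N-:2])[n:8]1>>CC(C)Cc1ccc[c:5]2[n:9][n:3][n:2][n:8]12`. The step drawn here, read from left to right, is an azide-tetrazole ring closure.

On the right of the arrow the formal charges are gone and the isobutyl group stays on its carbon. One bond is drawn as new: N8-N2 forms. On the left, N2 ends the chain and N8 has two neighbours. The drawn product holds a five-membered ring fused to a six-membered ring. C5-N9 and N3-N2 are two further bonds worth watching. A drawing, however, gives no distances and no energies, and those have to come from the calculation.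

Fix the terms with care. The setting, unless another is named: electronic energy, B3LYP-D3(BJ)/def2-SVP, the gas phase, with a barrier measured from the minimum at the reactant end of the path. Bond orders are Wiberg bond orders in the IAO basis.

Look at N8 and N2: how far apart do they stand, and at what energy? Once 2% of the stretch of the path in which the bonds change lies behind, the electronic energy at B3LYP-D3(BJ)/def2-SVP in the gas phase has come to 13.5 kcal/mol above the minimum at the reactant end of the path; N8-N2 measures 2.46 Å (bond order 0.09).

The atoms to check next are the same pair, N8 and N2. Where does the transition state lie, and what do they show there? Once 46% of that stretch lies behind, the energy has come to 19.4 kcal/mol; N8-N2 measures 2.01 Å (bond order 0.43).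

How far has N8-N2 gone in bond order at that point? At the transition state the forming bond stands at 35% of its change in bond order; under 40% counts as early and over 60% as late, so it is early; the per cent of the stretch measures something else, the place on the way. Where on the stretch does N8-N2 reach the middle of its change? N8-N2 reaches half of its change at 60% of the stretch of the path in which the bonds change. The path has a single stage.

The point at 46% of the stretch of the path in which the bonds change is not the path's end: its energy stands 20.2 kcal/mol above the minimum at the product end of the path. The step carries a reaction energy of -0.8 kcal/mol between the minima at the two ends of the path, in electronic energy at B3LYP-D3(BJ)/def2-SVP in the gas phase.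

How high is the climb from the reactant end? The calculation gives a 19.4 kcal/mol barrier above the minimum at the reactant end of the path, in electronic energy at B3LYP-D3(BJ)/def2-SVP in the gas phase. Beside it stands a 19.2 kcal/mol barrier above the minimum at the reactant end of the path, in electronic energy at ωB97M-V/def2-TZVP//B3LYP-D3(BJ)/def2-SVP in the gas phase.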